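`COC(=O)[N-:6][N+:7](C)=[CH2:4].CS[C:2]#[CH:5]`

Looking at this as someone who has to make the compound, I start with what hangs on each reacting atom. One partner is a chain of two nitrogens and a carbon. N6 carries the negative charge and a methoxycarbonyl group, N7 carries the positive charge and a methyl group, and C4 is a bare methylene end, double-bonded to N7. The other partner is a terminal alkyne: C2 bears a methylthio group and C5 bears only hydrogen.

Drawn out, the step is `COC(=O)[N-:6][N+:7](C)=[CH2:4].CS[C:2]#[CH:5]>>COC(=O)[N:6]1[N:7](C)[CH2:4][C:2](SC)=[CH:5]1`.

The step drawn here, read from left to right, is a 1,3-dipolar cycloaddition of an azomethine imine to an alkyne.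

Two bonds must form, C4-C2 and N6-C5, and they close a ring of five atoms: N6, N7, C4, C2 and C5. C4-N7 drops to a single bond. The methylthio group ends up on the ring carbon C2, and C2-C5 becomes the ring's double bond.

The saddle point and the minima on both sides were optimised at B3LYP-D3(BJ)/def2-SVP, and three other levels are single points on those geometries. How high is the barrier to this ring closure? And how far apart do the four levels put it?

For everything below, energies are given in electronic energy at B3LYP-D3(BJ)/def2-SVP in the gas phase and a barrier is counted from the separated molecules, unless something else is named. The differences come first. With B3LYP-D3(BJ)/def2-SVP as the reference, B3LYP/6-31G(d)//B3LYP-D3(BJ)/def2-SVP gives a barrier, counted from the separated molecules, that is 7.5 kcal/mol higher, in electronic energy in the gas phase.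

The remaining two levels share a functional and differ in basis set. For the first of these, with B3LYP-D3(BJ)/def2-SVP as the reference, ωB97X-D/6-311+G(d,p)//B3LYP-D3(BJ)/def2-SVP gives a barrier, counted from the separated molecules, that is 4.8 kcal/mol higher, in electronic energy in the gas phase. For the second, with B3LYP-D3(BJ)/def2-SVP as the reference, ωB97X-D/def2-TZVP//B3LYP-D3(BJ)/def2-SVP gives a barrier, counted from the separated molecules, that is 6.3 kcal/mol higher, in electronic energy in the gas phase.

Now the barriers themselves. The two molecules face a 2.4 kcal/mol barrier at B3LYP-D3(BJ)/def2-SVP in the gas phase, in electronic energy, above the separated molecules. The first single point gives a 9.9 kcal/mol barrier at B3LYP/6-31G(d)//B3LYP-D3(BJ)/def2-SVP in the gas phase, in electronic energy, above the separated molecules. Next comes a 7.2 kcal/mol barrier at ωB97X-D/6-311+G(d,p)//B3LYP-D3(BJ)/def2-SVP in the gas phase, in electronic energy, above the separated molecules. The last single point gives an 8.7 kcal/mol barrier at ωB97X-D/def2-TZVP//B3LYP-D3(BJ)/def2-SVP in the gas phase, in electronic energy, above the separated molecules.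

What lies between the starting molecules and the finished ring? The calculation starts with a reaction energy of -65.6 kcal/mol at B3LYP-D3(BJ)/def2-SVP in the gas phase, in electronic energy, between the separate, relaxed molecules of the two sides. The first single point gives a reaction energy of -58.1 kcal/mol at B3LYP/6-31G(d)//B3LYP-D3(BJ)/def2-SVP in the gas phase, in electronic energy, between the separate, relaxed molecules of the two sides. Next stands a reaction energy of -65.2 kcal/mol at ωB97X-D/6-311+G(d,p)//B3LYP-D3(BJ)/def2-SVP in the gas phase, in electronic energy, between the separate, relaxed molecules of the two sides. Last comes a reaction energy of -63.5 kcal/mol at ωB97X-D/def2-TZVP//B3LYP-D3(BJ)/def2-SVP in the gas phase, in electronic energy, between the separate, relaxed molecules of the two sides.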